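Let us put on the board what the forecaster could see, and what stayed hidden. It could see the two drawn structures, `Cc1oc[n:1][cH:5]1` and `Cc1[o+]c[nH:1][c-:5]1`, the list of the two bonds that change, and the method and medium that were going to be used. It could see no energy, no distance and no charge from the calculation.

We read the drawing ourselves. The ring has five atoms, with a methyl group on the carbon next to C5. C5 carries H5 and sits directly beside N1. In the product the former H5 stands on N1, C5 is drawn with a negative formal charge and the ring oxygen with a positive one. So C5-H5 breaks and N1-H5 forms, and nothing enters or leaves the molecule. The three reacting atoms C5, N1 and H5 make up a ring of three at the transition state.

Now the forecaster's line of thought. The forecaster reasoned that a hydrogen moving to the neighbouring atom should be costly. It reasoned that the bond from a ring carbon to its hydrogen would be hard to give up. The forecaster pictured the hydrogen bridging the two atoms, and it thought that both partial bonds would be weak and sharply bent there. The forecaster held that the negative charge on C5 would be poorly stabilised in the product. It thought that the methyl group would help neither the product nor the transition state. On this ground the forecaster expected a charge-separated product lying above the reactant. The forecaster inferred that the transition state should therefore look like the product. It expected the hydrogen to stand somewhat past the midpoint, with the old bond stretched and the new one near its final length.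

Then we turn to what the calculation gives, geometry first. In the reactant we find a C5-H5 distance of 1.09 Å at the reactant end of the path, and in the product an N1-H5 distance of 1.02 Å at the product end of the path. Between these two the saddle point shows 1.16 Å for N1-H5 and 1.39 Å for C5-H5 at the transition state. It carries a single imaginary frequency of 1748i cm-1, and the path has a single stage. Within that mode, C5-H5 makes up 64% of the stretching of the two forming and breaking bonds in the imaginary mode.

How far have the bonds changed at that point? A word on definitions: bond orders are Wiberg bond orders in the IAO basis and charges are IAO charges, at B3LYP-D3(BJ)/def2-SVP. The calculation gives N1-H5 with a bond order of 0.49 at the transition state and C5-H5 with a bond order of 0.36. Expressed as progress, N1-H5 has covered 55% of the way to its product bond order, and C5-H5 has covered 63% of the way to its product bond order. As a single figure, on average the two forming and breaking bonds stand at 59% of their change in bond order.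

The charges tell us where the electrons sit while the hydrogen is in transit. We start from -0.11 e on C5 at the reactant end of the path and 0.15 e on H5. At the saddle point the calculation gives -0.33 e on C5 at the transition state and 0.34 e on H5. For the nitrogen we have -0.30 e on N1 at the reactant end of the path, then -0.31 e on N1 at the transition state.

Only now do we ask how high the saddle point lies. The convention comes once: what follows is electronic energy at ωB97M-V/def2-TZVP on geometries from B3LYP-D3(BJ)/def2-SVP in the gas phase wherever nothing else is named, with each barrier counted from the minimum at the reactant end of the path. The calculation gives a 91.0 kcal/mol barrier in electronic energy above the minimum at the reactant end of the path at ωB97M-V/def2-TZVP//B3LYP-D3(BJ)/def2-SVP in the gas phase. We can ask what the other functionals say: on this one geometry the barrier in electronic energy above the minimum at the reactant end of the path in the gas phase comes to 91.0 kcal/mol at B3LYP-D3(BJ)/def2-SVP, 91.1 kcal/mol at M06-2X/def2-TZVP and 91.0 kcal/mol at ωB97M-V/def2-TZVP. For the whole step the calculation gives a reaction energy of 48.5 kcal/mol in electronic energy between the minima at the two ends of the path at ωB97M-V/def2-TZVP//B3LYP-D3(BJ)/def2-SVP in the gas phase.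

That leaves the guesses, which we go through one at a time on the board. On the height of the saddle point, the blind forecast of 72.0 kcal/mol for the barrier in electronic energy above the minimum at the reactant end of the path at ωB97M-V/def2-TZVP//B3LYP-D3(BJ)/def2-SVP in the gas phase came out 19.0 kcal/mol too low. On the forming bond, the blind forecast of 1.33 Å for N1-H5 at the transition state came out 0.17 Å too long. On the breaking bond, the forecast of 1.32 Å for C5-H5 came out 0.07 Å too short, which counts as a hit. On the place of the saddle point along the path, the blind forecast that the transition state would be late does not hold: the transition state is central.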